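`COC(=O)C[C:7]#[N+:8][S-:6].CS/[CH:2]=[CH:9]/C`

Notes to self. On the dipole, C7 carries a methylene that leads on to the methyl ester, N8 stands in the middle with the formal positive charge, and S6 is the terminal atom with the formal negative charge. On the alkene, C2 carries a methylthio group and C9 carries a methyl group. Here is the step as drawn: `COC(=O)C[C:7]#[N+:8][S-:6].CS/[CH:2]=[CH:9]/C>>COC(=O)C[C:7]1=[N:8][S:6][C@@H:9](C)[C@@H:2]1SC`. The step drawn here, read from left to right, is a 1,3-dipolar cycloaddition of a nitrile sulfide to an alkene.

Two bonds form, C7-C2 and S6-C9. C2-C9 drops to a single bond, and C7-N8 drops from a triple to a double bond. The product has a five-membered ring containing one sulfur and one nitrogen.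

What would one predict from the structures alone? The forecaster reasoned that the methylthio group pushes electron density onto C9. C7 should then prefer C9, and the pairing drawn here should cost extra for that mismatch. The forecaster judged the dipole intrinsically very reactive, and it reasoned that the frontier-orbital gap should be small. The forecaster expected a negative reaction energy from trading two pi bonds for two sigma bonds.

Now for the height of the saddle point. What follows is electronic energy at ωB97M-V/def2-TZVP on geometries from B3LYP-D3(BJ)/def2-SVP in the gas phase wherever nothing else is named, with each barrier counted from the separated molecules. The calculation arrives at a barrier of 8.5 kcal/mol in electronic energy above the separated molecules at ωB97M-V/def2-TZVP//B3LYP-D3(BJ)/def2-SVP in the gas phase. The blind forecast of 14.0 kcal/mol for the barrier in electronic energy above the separated molecules at ωB97M-V/def2-TZVP//B3LYP-D3(BJ)/def2-SVP in the gas phase lies 5.5 kcal/mol over the calculated value.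

Next, the same saddle point in other kinds of energy. First stop is a barrier of 9.4 kcal/mol in electronic energy with zero-point energy above the separated molecules at ωB97M-V/def2-TZVP//B3LYP-D3(BJ)/def2-SVP in the gas phase. Going from electronic energy to electronic energy with zero-point energy at B3LYP-D3(BJ)/def2-SVP in the gas phase moves the barrier, counted from the separated molecules, by 0.9 kcal/mol, which counts as about the same.

The enthalpy of activation is the heat content of the saddle point minus that of the separated reactants, with zero-point and thermal motion included. Then comes a barrier of 9.0 kcal/mol in enthalpy above the separated molecules at ωB97M-V/def2-TZVP//B3LYP-D3(BJ)/def2-SVP in the gas phase.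

For free energy, the calculation has a barrier of 23.3 kcal/mol in free energy (harmonic, 1 atm) above the separated molecules at ωB97M-V/def2-TZVP//B3LYP-D3(BJ)/def2-SVP in the gas phase. Going from electronic energy to free energy (harmonic, 1 atm) at B3LYP-D3(BJ)/def2-SVP in the gas phase raises the barrier, counted from the separated molecules, by 14.8 kcal/mol.

Low modes are the next thing to vary. That treatment brings a barrier of 23.7 kcal/mol in free energy (low modes after Grimme, 1 atm) above the separated molecules at ωB97M-V/def2-TZVP//B3LYP-D3(BJ)/def2-SVP in the gas phase.

The standard state is the last switch. Its two barriers are a barrier of 21.4 kcal/mol in free energy (harmonic, 1 M) above the separated molecules at ωB97M-V/def2-TZVP//B3LYP-D3(BJ)/def2-SVP in the gas phase and a barrier of 21.8 kcal/mol in free energy (low modes after Grimme, 1 M) above the separated molecules at ωB97M-V/def2-TZVP//B3LYP-D3(BJ)/def2-SVP in the gas phase.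

Last question: where does the step lead?

The path has a -44.2 kcal/mol reaction energy in electronic energy between the minima at the two ends of the path at ωB97M-V/def2-TZVP//B3LYP-D3(BJ)/def2-SVP in the gas phase.

It also has a -36.1 kcal/mol reaction energy in electronic energy between the minima at the two ends of the path at B3LYP-D3(BJ)/def2-SVP in the gas phase.

The step carries a -55.6 kcal/mol reaction energy in electronic energy between the separate, relaxed molecules of the two sides at ωB97M-V/def2-TZVP//B3LYP-D3(BJ)/def2-SVP in the gas phase.

The blind forecast of -56.0 kcal/mol for the reaction energy in electronic energy between the separate, relaxed molecules of the two sides at ωB97M-V/def2-TZVP//B3LYP-D3(BJ)/def2-SVP in the gas phase lies 0.4 kcal/mol under the calculated value and counts as a hit.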